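Which bonds change in `N#CC[CH2:1][c:6]1[n:5][o:2][c:9](=O)[o:4]1>>N#CC[CH2:1][N:5]=[C:6]=[O:4].O=[C:9]=[O:2]`, and what margin belongs on a further step of its class?

As drawn, from left to right, this step is a loss of carbon dioxide from a dioxazolone to an isocyanate (the Lossen type).

One bond has to be made, C1-N5, and three have to be broken: C1-C6, N5-O2 and C9-O4. The reactant is a dioxazolone, a five-membered ring running C6, N5, O2, C9, O4 and back to C6. C9 carries a carbonyl oxygen outside the ring. C6 carries the side chain, which starts at the methylene carbon C1 with its two hydrogens; a second methylene links C1 to the cyano group. On the product side stand two separate molecules. One is the isocyanate, whose carbon C6 is bonded to N5 and O4. The other is carbon dioxide, with C9 bonded to O2 and to the former carbonyl oxygen. C1 passes from C6 to N5. O2 parts from N5 and stays on C9, while O4 parts from C9 and stays on C6. C6-O4 rises to a double bond, and O2-C9 rises to a double bond.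

The geometries come from B3LYP-D3(BJ)/def2-SVP and stay the same at both levels; all energies are electronic energies in the gas phase; reaction energies are differences between the separate, relaxed molecules of the two sides.

This step's reaction energy is -39.4 kcal/mol at M06-2X/def2-TZVP and -37.7 kcal/mol at ωB97M-V/def2-TZVP; that is a shift of +1.7 kcal/mol.

For this class (256 counted steps), the median shift is +1.6 kcal/mol, with eight of ten between +1.4 kcal/mol and +1.9 kcal/mol; among those counted, this step lies inside that span.

For a further step of this class, add 1.6 kcal/mol to the value at M06-2X/def2-TZVP, and the result estimates its reaction energy at ωB97M-V/def2-TZVP, with a margin of 0.3 kcal/mol, that span's farthest reach from its median; the margin tells how well the one level can stand in for the other in this class, not how accurate either is.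

On this step: -39.4 kcal/mol plus 1.6 kcal/mol gives -37.8 kcal/mol; the value computed at ωB97M-V/def2-TZVP is -37.7 kcal/mol, 0.1 kcal/mol away, inside the margin.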